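Of the two bonds to sulfur in this ring, which one breaks ahead of the other?

Here is the step as drawn: `C[C:3]1=[CH:9][CH:8]=[C:6](C2CC2)[CH2:1][S:10](=O)(=O)[CH2:4]1>>C[C:3](/[CH:9]=[CH:8]\[C:6](C1CC1)=[CH2:1])=[CH2:4].O=[S:10]=O`.

As drawn, from left to right, this step is a cheletropic loss of sulfur dioxide from a 2,7-dihydrothiepine 1,1-dioxide to a hexa-1,3,5-triene whose middle double bond is cis along the chain.

Reading the left side, the ring has seven atoms: six carbons and one sulfur, and the sulfur carries two oxygens. C1 and C4 are the two methylene carbons joined to S10, but their neighbours differ. C1 is joined to C6, which bears the cyclopropyl group, while C4 is joined to C3, which bears the methyl group. The two ends of the ring therefore carry different groups one atom away. Two bonds break: C1-S10 and C4-S10. The six ring carbons stay joined in one chain, running C1, C6, C8, C9, C3, C4. Along that chain, C1-C6 rises to a double bond, C3-C4 rises to a double bond and C8-C9 rises to a double bond, whereas C6-C8 drops to a single bond and C9-C3 drops to a single bond.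

So the open questions are these. Do the two bonds to sulfur stretch by the same amount? How far has each one gone at the saddle point? Where does that point lie between ring and triene? What does the climb cost, and where does the step end?

Start with the reactant, where the optimised structure has C1-S10 at 1.84 Å at the reactant end of the path and C4-S10 at 1.83 Å. The saddle point has C1-S10 at 2.18 Å and C4-S10 at 2.54 Å at the transition state.

Now the bonding. Bond orders are Wiberg bond orders in the IAO basis and charges are IAO charges, at B3LYP-D3(BJ)/def2-SVP. The transition state carries C1-S10 with a bond order of 0.39 at the transition state and C4-S10 with a bond order of 0.18. As for progress, C1-S10 stands at 52% of its change in bond order, and C4-S10 stands at 76% of its change in bond order. That settles the opening question: along the path C1-S10 lags behind C4-S10. For this pair of bonds the calculation has a synchronicity of 0.81 at the transition state.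

What about the carbon chain at that same point? It shows C1-C6 with a bond order of 1.36 at the transition state, C8-C9 with a bond order of 1.55 and C3-C4 with a bond order of 1.57, next to C6-C8 with a bond order of 1.30 and C9-C3 with a bond order of 1.26.

Does charge shift at sulfur on the way up? The computed values are 1.91 e on S10 at the reactant end of the path and 1.46 e on S10 at the transition state.

Placing the saddle point on the path, the transition state is late, and along the path the bonds change in one stage.

Next, the height. What follows is electronic energy at ωB97M-V/def2-TZVP on geometries from B3LYP-D3(BJ)/def2-SVP in the gas phase wherever nothing else is named, with each barrier counted from the reactant at its lowest located minimum. In the calculation, the barrier in electronic energy above the reactant at its lowest located minimum in the gas phase, always with the saddle point and the minima on both sides as optimised at B3LYP-D3(BJ)/def2-SVP, comes to 22.8 kcal/mol at B3LYP-D3(BJ)/def2-SVP, 32.6 kcal/mol at M06-2X/6-311+G(d,p), 34.3 kcal/mol at M06-2X/6-31G(d), 35.8 kcal/mol at PBE0-D3(BJ)/def2-TZVP and 39.1 kcal/mol at ωB97M-V/def2-TZVP.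

The step closes with a 29.3 kcal/mol reaction energy at ωB97M-V/def2-TZVP//B3LYP-D3(BJ)/def2-SVP in the gas phase, in electronic energy, between the separate, relaxed molecules of the two sides.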